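How high is the barrier when the two aromatic halves of this molecule turn past each other? The structure in question is `[cH:1]1c[nH]c(=O)c2[c:5]1[c:2]([cH:10]n2C)-[c:4]1[c:7](ccc(CS(=O)(C)=O)[cH:8]1)[NH:9]CC1CC1`. OrbMol v2 (a neural network potential) provided both geometries and energies. The bond C4-C2 joins a benzene ring to a fused pair of rings. C2 sits in a five-membered ring whose nitrogen carries a methyl group, and this ring shares an edge, at C5, with a six-membered ring holding a carbonyl group and a ring nitrogen with its hydrogen. H1 sits on that six-membered ring, on the carbon bonded to C5. On the benzene ring, the carbon para to C7 holds a methylsulfonylmethyl group, while the amine nitrogen carries a cyclopropylmethyl group along with H9. The step is a turn around the bond between two aromatic rings, through the plane. Next to the axis, C8 bears a hydrogen, C7 bears a nitrogen substituent, C10 bears a hydrogen and C5 belongs to a fused ring. The drawing leaves several matters open. Which atoms pass each other? How far does the twist travel? Which hydrogens meet on each edge, and does the angle at C4 open as they do? Does the bond C4-C2 change? What does the passage cost? In the flat form C7 lines up with C10, and C8 with C5. A second flat form, C7 beside C5, was left out. The twist of one ring against the other goes from about 45° at the outset to 1° at the top and to about 50° at the finish, and the dihedral angle C7-C4-C2-C5 measures 177° at the top. On the edge where C7 faces C10, the closest contact at the top is H9···H10 at 1.88 Å; at the top, where C8 meets C5, H8···H1 is down to 1.75 Å. At the outset the angle C7-C4-C2 is 122°, at the top 124°, at the finish 121°. C4-C2 reads 1.48 Å at the top, against 1.47 Å at the outset and 1.48 Å at the finish. The zero is the starting form, in gas-phase electronic energy. The passage takes a climb of 7.3 kcal/mol to the saddle point. A single starting conformer lies behind the barrier. The end lies 1.3 kcal/mol above the start, leaving a barrier of 6.0 kcal/mol for the way back. The potential approximates ωB97M-V with def2-TZVPD.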